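Look at what is drawn on the board: `N1(C(=O)c2ccccc2)C(=S)N([CH2:1]CC1)C(=O)c1ccccc1.c1ccc2C([N:5]([O:7])C(=O)c2c1)=O>>c1cc(ccc1)C(=O)N1C(N(CC[CH:1]1)C(c1ccccc1)=O)=S.[OH:7][N:5]1C(c2c(cccc2)C1=O)=O`. This is a hydrogen atom transfer to the phthalimide N-oxyl radical. The substrate is a six-membered ring with two nitrogens, each bearing a benzoyl group, and a thiocarbonyl carbon between them. C1 is a ring methylene carbon bonded to one of those nitrogens, and it carries H1. In the phthalimide oxyl, N5 is bonded to O7, and O7 is the radical centre. Which bonds change? C1-H1 breaks and H1-O7 forms. In the products, C1 is a carbon radical and O7 carries the former H1.

What would you say from these drawings alone? The forecaster had the drawings, the changing bonds, the method and what was asked, but no number. The forecaster reasoned that the nitrogen beside C1 would normally stabilise the developing carbon radical with its lone pair. It reasoned that this lone pair would be heavily committed to the benzoyl carbonyl and the thiocarbonyl group. The radical should then gain only modest stabilisation, and the carbon-hydrogen bond should stay fairly strong. The forecaster argued that the acyl and thioacyl pull would create a polarity mismatch with the electrophilic oxyl oxygen, and that this would raise the barrier somewhat. It expected the oxygen-hydrogen bond of the product to be relatively weak, and it expected a mildly uphill step. With an uphill step, the transition state should be somewhat late, with H1 past the midpoint and closer to O7. The forecaster concluded that the deactivated substrate and the uphill step should both push the barrier up.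

Now for the calculation. The zero is the complex of both partners, with gas-phase electronic energy. Both energies and geometries come from a neural network potential named OrbMol v2. The potential approximates ωB97M-V with def2-TZVPD. The electronic energies were corrected by a small network taught on like steps at the potential's target DFT level.

What does the step cost overall? You get a 13.8 kcal/mol reaction energy from start to end of the path, with the products together as one complex. And how large is the barrier? The computation returns a barrier of 23.6 kcal/mol. The blind guess of 15.0 kcal/mol for the barrier ended up 8.6 kcal/mol too low. The start is one located arrangement of the partners, in one conformer, which need not be the lowest.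

What about the geometry on the oxyl side? The computed structures have N5-O7 measuring 1.25 Å at the start of the path, N5-O7 at 1.32 Å in the transition structure and N5-O7 at 1.36 Å at the path's end.

Now turn to the breaking bond, where you find C1-H1 at 1.09 Å at the reactant end and C1-H1 at 1.31 Å at the saddle. The forecast of 1.32 Å for C1-H1 was 0.01 Å too long.

And the forming bond? Here you read H1-O7 at 0.98 Å at the product end of the path and H1-O7 at 1.22 Å in the transition state. The forecast of 1.20 Å for H1-O7 proved 0.02 Å too short. The electronic energies contain no zero-point energy, and a hydrogen moves in this step.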